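What can a drawing settle, and what has to wait for a calculation? The propanoyl member starts from `CCC(=O)[C:2]1=[CH:9][O:6][C:8]1(C)C`, the 4-chlorophenyl member from `C[C:8]1(C)[O:6][CH:9]=[C:2]1c1ccc(Cl)cc1`. Each reactant holds a four-membered ring with one oxygen and three carbons. Going round it: C2 carries the group that varies, C9 carries a hydrogen and is double-bonded to C2, O6 links C9 to C8, and C8 carries two methyl groups and closes back to C2. Everything except the group on C2 is shared by both members.

The step as drawn is `CCC(=O)[C:2]1=[CH:9][O:6][C:8]1(C)C>>CCC(=O)[C:2]([CH:9]=[O:6])=[C:8](C)C` for the one and `C[C:8]1(C)[O:6][CH:9]=[C:2]1c1ccc(Cl)cc1>>C[C:8](C)=[C:2](c1ccc(Cl)cc1)[CH:9]=[O:6]` for the other. O6-C8 breaks, the ring opens, O6-C9 rises to a double bond, C2-C8 rises to a double bond, and C9-C2 drops to a single bond.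

Where, then, does the changed group sit? C2 keeps its three neighbours throughout, and it is bonded to C8, the carbon that parts from O6. So the group stands next to an atom that loses a bond.

Three things have to be known. Does the swap alter the barrier, and by how much? Where does each product lie relative to its reactant? And what differs at the transition state, if anything does?

The barrier is the place to begin, and any number needs its footing. Unless something else is named, an energy here is an electronic energy at ωB97M-V/def2-TZVP on geometries from B3LYP-D3(BJ)/def2-SVP in the gas phase, and a barrier is counted from the reactant at its lowest located minimum. In the calculation, going from the propanoyl member to the 4-chlorophenyl member raises the barrier in electronic energy above the reactant at its lowest located minimum at ωB97M-V/def2-TZVP//B3LYP-D3(BJ)/def2-SVP in the gas phase by 4.7 kcal/mol, from 23.5 kcal/mol to 28.2 kcal/mol. A sceptic wants a second reading, from the method that supplied the geometries: the barrier in electronic energy above the reactant at its lowest located minimum at B3LYP-D3(BJ)/def2-SVP in the gas phase for the propanoyl member, 19.7 kcal/mol, is lower than that for the 4-chlorophenyl member, 24.5 kcal/mol.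

Next, the far end of the step, as computed: the reaction energy in electronic energy between the reactant and the product, each at its lowest located minimum at ωB97M-V/def2-TZVP//B3LYP-D3(BJ)/def2-SVP in the gas phase for the propanoyl member, -12.9 kcal/mol, is higher than that for the 4-chlorophenyl member, -16.6 kcal/mol.

The transition states are still open, and they call for the atoms and bonds one at a time. By bond order is meant the Wiberg bond order in the IAO basis, by charge the IAO charge, at B3LYP-D3(BJ)/def2-SVP. The breaking bond is the one to ask about, along with the oxygen at its end. How far has O6-C8 gone in each member, and what charge does O6 carry? The two members are about the same in the share of its change in bond order that O6-C8 has made and the charge on O6, all at the transition state.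

That leaves the other end of the breaking bond. C8 is the atom next to the varied group, and the question is what charge it carries in each member. The charge on C8 at the transition state of the propanoyl member, 0.31 e, is more positive than that at the transition state of the 4-chlorophenyl member, 0.27 e.

Does the charge on C8 at the transition state go along with the barrier here?

In this pair the lower barrier in electronic energy above the reactant at its lowest located minimum at ωB97M-V/def2-TZVP//B3LYP-D3(BJ)/def2-SVP in the gas phase goes with the more positive charge on C8 at the transition state.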